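The first reaction is drawn as `C[CH:2](O)[O:4][CH:1]=[CH2:3]>>C[C-:2](O)/[O+:4]=[CH:1]\[CH3:3]`, and the second reaction as `C[C:13]1=[N:14][O:8][C:11](O)([OH:7])C1>>C[C@@:13]1([OH:7])C[C-:11](O)[O+:8]=[N:14]1`. When a hydrogen moves within an open-chain vinyl ether and a hydroxyl group moves within a five-membered ring, which of the two barriers stands the higher in electronic energy, and how much lies between them in free energy?

The vinyl ether is a small open chain. C2 carries a methyl group, a hydroxyl group, the hydrogen H2 and the ether oxygen O4. O4 links C2 to the vinyl group, in which C1 is double-bonded to the terminal methylene carbon C3. The bonds to hydrogen in this molecule sit on the methyl group, on the hydroxyl oxygen, on C2, on C1 and on C3. The drawing of this reaction shows what changes. C2-H2 breaks. C3-H2 forms, and the methylene end C3 has become a methyl group. C1-C3 drops to a single bond. H2 has moved from C2 to C3, and O4 and C1 stand between these two carbons in the chain. The atoms C2, O4, C1 and C3 stay linked in one chain from start to end. What is new in the product is a pair of formal charges: O4 is drawn positive, with a double bond to C1, and C2 is drawn negative, still bearing its methyl and hydroxyl groups. C2-O4 is drawn as a single bond on both sides.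

The second reaction starts from a five-membered ring. The ring holds a nitrogen and an oxygen side by side. C13 carries a methyl group and is double-bonded to N14, N14 is joined to the ring oxygen O8, and O8 is joined to C11. C11 carries two hydroxyl groups, and O7 is the oxygen of one of them. A methylene carbon closes the ring between C11 and C13. The bonds to hydrogen in this molecule sit on the methyl group, on the ring methylene carbon and on the two hydroxyl oxygens. Here C11-O7 breaks. C13-O7 forms, and O7 keeps its hydrogen, so a whole hydroxyl group has moved from C11 to C13. C13-N14 drops to a single bond. In the product C13 bears the methyl group and the hydroxyl group of O7, and the drawing gives this carbon a defined configuration. The ring of five atoms is still there at the end. A pair of formal charges is new here too: O8 is drawn positive, with a double bond to N14, and C11 is drawn negative, bearing the hydroxyl group that stayed on it. C11-O8 is drawn as a single bond on both sides.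

The two drawings share an outline. In each, a group leaves a carbon that bears a hydroxyl group and an oxygen neighbour, and arrives at one end of a double bond. In each, that double bond is drawn single in the product, its other end gains a double bond to the oxygen, the oxygen is drawn positive, and the carbon that the group left is drawn negative. The drawings also part in many ways. The group that moves is a lone hydrogen in one case and a hydroxyl group in the other. The vinyl ether is an open chain and the other starting material a ring. The double bond that receives the group joins two carbons in one case, and a carbon and a nitrogen in the other.

Set side by side, one or more of the bonds that form or break in the first reaction end at a hydrogen atom, in the second reaction none does; both start from one molecule and end as one; the two are paired because their electronic barriers lie within 5.0 kcal/mol, their heavy atoms within three, they share no molecule and are not of one class.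

The level is ωB97M-V/def2-TZVP on geometries from B3LYP-D3(BJ)/def2-SVP in the gas phase throughout; each barrier is counted from the minimum at the reactant end of the path. Zero-point and thermal terms come from a frequency calculation at B3LYP-D3(BJ)/def2-SVP, at 298.15 K.

The first reaction's barrier in kcal/mol: electronic energy 65.5; with zero-point energy 61.6; enthalpy 61.3; free energy (harmonic, 1 atm) 62.1; free energy (low modes after Grimme, 1 M) 62.0. The barrier of the second reaction, kind by kind, in kcal/mol: 63.5 (electronic energy), 62.3 (with zero-point energy), 61.9 (enthalpy), 63.0 (free energy, harmonic, 1 atm), 62.7 (free energy, low modes after Grimme, 1 M).

Moving the standard state from 1 atm to 1 M leaves both free-energy barriers as they are: in each reaction one species goes in and one saddle point comes out. What is left of the last step once the standard state is set aside, -0.1 in the first reaction and -0.3 kcal/mol in the second, is the low modes' treatment after Grimme.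

The first reaction's barrier is the higher by 2.0 kcal/mol in electronic energy; in free energy (low modes after Grimme, 1 M) no more than 1.0 kcal/mol lies between the two. Zero-point energy changes the first reaction's barrier less the second's by -2.7, the step to enthalpy by +0.1, the step to free energy by -0.3 and the last step by +0.2 kcal/mol: -2.7 kcal/mol in all, from +2.0 kcal/mol in electronic energy to -0.7 kcal/mol in free energy (low modes after Grimme, 1 M); a plus raises the first reaction's barrier against the second's. The largest of the four parts is that of zero-point energy; in 74 of every 100 pairs of this kind (a hydrogen at the changing bonds in one reaction alone; both from one molecule to one) chosen as this one is, computed alike, in which one step leads at all, the same step leads. Adding zero-point energy moves the first reaction's barrier by -3.9 and the second reaction's by -1.2 kcal/mol: the first reaction's step is the lower.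

C2-H2 sits in the vinyl ether on the carbon that carries the methyl and hydroxyl groups, right beside O4. The drawings show eight bonds to hydrogen at the start of the first reaction and seven at the start of the second. The first reaction has eight modes above 2,500 cm-1 in the reactant and seven at the saddle point; the second has seven and seven; in both the first count equals the number of bonds to hydrogen atoms; the first reaction has one such mode fewer at its saddle point and one bond to hydrogen that breaks, C2-H2; the second reaction has none fewer and none that breaks.

The first reaction's zero-point step has -5.1 from the modes above 2,500 cm-1 and +1.2 kcal/mol from all other modes together, the second's 0.0 and -1.2 kcal/mol: the part of the modes above 2,500 cm-1 is the lower in the first reaction. The zero-point step is the lower where a hydrogen is among the atoms whose bonds form or break, as in 79 of 100 pairs of this kind; here every pair of the kind is counted, whichever step leads, and only the two zero-point steps are compared. Stretches of bonds to hydrogen make up the modes above 2,500 cm-1; the first reaction's saddle point has one such stretch fewer than the reactant, that of the bond to hydrogen that breaks, and that stretch's zero-point energy comes off the barrier; all other modes together close again 2.4 kcal/mol of the gap of 5.1 kcal/mol that the modes above 2,500 cm-1 put between the two zero-point steps.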